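`CS[C:5](=[S:4])[O:3][CH2:7][CH2:2]F`

Reading the drawing first. C5 carries a methylthio group and the doubly bonded sulfur S4, and through O3 it reaches the methylene carbon C7. Next along the chain, C2 carries a fluorine and the hydrogen H2, the atom that changes partners. The step as drawn: `CS[C:5](=[S:4])[O:3][CH2:7][CH2:2]F>>CS[C:5]([SH:4])=[O:3].F[CH:2]=[CH2:7]`. As drawn, from left to right, this step is a Chugaev elimination. The left side is one neutral molecule, `CS[C:5](=[S:4])[O:3][CH2:7][CH2:2]F`, a fluoroethyl chain on O3. The right side holds two neutral molecules: `CS[C:5](=[O:3])[SH:4]`, whose thiol sulfur is S4 and whose carbonyl oxygen is O3, and fluoroethene, `[CH2:7]=[CH:2]F`, whose two alkene carbons are C2 and C7, with the fluorine on C2. One bond is new on the product side: H2-S4. Two are gone: C2-H2 and C7-O3. Of the rest, C5-S4 drops to a single bond, O3-C5 rises to a double bond, and C2-C7 rises to a double bond. Both reaction energies are differences between the separate, relaxed molecules of the two sides, product side less reactant side; everything here is at B3LYP-D3(BJ)/def2-SVP in the gas phase, the geometries and harmonic frequencies too; in this class one molecule becomes two. This step's reaction energy is 12.1 kcal/mol in electronic energy and 6.5 kcal/mol with zero-point energy: a correction of -5.6 kcal/mol. Zero-point energy is what vibrations hold even at absolute zero; one molecule ends as two, so some vibrations have turned into free motion, and the product side holds less zero-point energy. Leaving the class aside and counting all 8,144 computed steps in which one molecule becomes two, none larger than 24 non-hydrogen atoms, around a median of -3.8 kcal/mol, four in five of the corrections lie from -5.0 kcal/mol to -2.4 kcal/mol; so a step of no known class is estimated by its electronic reaction energy less 3.8 kcal/mol, with 1.4 kcal/mol as the margin. Within the class, over 152 counted steps, the correction has its median at -5.0 kcal/mol; -5.5 kcal/mol to -4.5 kcal/mol holds four of five; this step lies under that range. The reaction energy with zero-point energy of a further step of this class is estimated by its electronic reaction energy less 5.0 kcal/mol, the margin being 0.5 kcal/mol, that range's farthest reach from its median; the two margins come from how far the corrections scatter; the error of the level itself is in neither. On this step, by the count of molecules alone, 12.1 kcal/mol less 3.8 kcal/mol gives 8.3 kcal/mol, 1.8 kcal/mol from the computed 6.5 kcal/mol: outside the count's margin of 1.4 kcal/mol. By the class's median, 12.1 kcal/mol less 5.0 kcal/mol, the estimate for this step is 7.1 kcal/mol: a gap of 0.6 kcal/mol to the computed 6.5 kcal/mol, outside the class's margin of 0.5 kcal/mol; of the two the class's rule lands nearer.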